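`C=C/[C:7](C(C)=O)=[CH:4]\[CH:6]=[CH:8]/[CH3:5]`

What sits on the reacting atoms? C5 is a methyl carbon bonded to C8, the end of a chain of alternating double and single bonds. C7 stands at the other end of that chain, doubly bonded to C4, and it carries an acetyl group and a vinyl group. The step as drawn is `C=C/[C:7](C(C)=O)=[CH:4]\[CH:6]=[CH:8]/[CH3:5]>>C=C[C@@H:7](C(C)=O)/[CH:4]=[CH:6]\[CH:8]=[CH2:5]`.

As drawn, from left to right, this step is a [1,5]-sigmatropic hydrogen shift.

Which bonds change? H5-C5 breaks and H5-C7 forms. C4-C7 drops to a single bond, C6-C4 rises to a double bond, C8-C6 drops to a single bond, and C5-C8 rises to a double bond.

How high should the climb be? The forecaster reasoned that a largely broken carbon-hydrogen bond would set the barrier. It thought the acetyl group on C7 would help by delocalizing electron density at the ends of the shift. It expected the vinyl group to help by extending conjugation. The forecaster expected less stabilization of C7 from the s-trans orientation and a slightly raised barrier.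

Where should the step end? The forecaster pictured C7 as saturated in the product, with the acetyl group and the vinyl group cut off from the new diene. It expected the alkenes to be less substituted as well. The forecaster concluded that these losses should make the step uphill.

What does the calculation say of the climb? The setting, unless another is named: electronic energy, ωB97M-V/def2-TZVP//B3LYP-D3(BJ)/def2-SVP, the gas phase, with a barrier measured from the reactant at its lowest located minimum. The saddle point stands at a barrier of 39.7 kcal/mol at ωB97M-V/def2-TZVP//B3LYP-D3(BJ)/def2-SVP in the gas phase, in electronic energy, above the reactant at its lowest located minimum. On the height of this climb, the blind forecast of 37.0 kcal/mol for the barrier in electronic energy above the reactant at its lowest located minimum at ωB97M-V/def2-TZVP//B3LYP-D3(BJ)/def2-SVP in the gas phase proved 2.7 kcal/mol too low.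

Does that figure depend on the kind of energy? With zero-point energy the saddle point has a barrier of 36.5 kcal/mol at ωB97M-V/def2-TZVP//B3LYP-D3(BJ)/def2-SVP in the gas phase, in electronic energy with zero-point energy, above the reactant at its lowest located minimum. Enthalpy gives a barrier of 35.7 kcal/mol at ωB97M-V/def2-TZVP//B3LYP-D3(BJ)/def2-SVP in the gas phase, in enthalpy, above the reactant at its lowest located minimum.

The free energy of activation is the difference in free energy between the saddle point and the reactant, with the thermal motions of both counted at a given temperature and standard state. The harmonic treatment gives a barrier of 38.0 kcal/mol at ωB97M-V/def2-TZVP//B3LYP-D3(BJ)/def2-SVP in the gas phase, in free energy (harmonic, 1 atm), above the reactant at its lowest located minimum. The other standard state gives a barrier of 38.0 kcal/mol at ωB97M-V/def2-TZVP//B3LYP-D3(BJ)/def2-SVP in the gas phase, in free energy (harmonic, 1 M), above the reactant at its lowest located minimum. Treating the low modes after Grimme yields a barrier of 37.5 kcal/mol at ωB97M-V/def2-TZVP//B3LYP-D3(BJ)/def2-SVP in the gas phase, in free energy (low modes after Grimme, 1 atm), above the reactant at its lowest located minimum. Its other standard state yields a barrier of 37.5 kcal/mol at ωB97M-V/def2-TZVP//B3LYP-D3(BJ)/def2-SVP in the gas phase, in free energy (low modes after Grimme, 1 M), above the reactant at its lowest located minimum.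

Where does the step lead? The path ends with a reaction energy of 4.5 kcal/mol at ωB97M-V/def2-TZVP//B3LYP-D3(BJ)/def2-SVP in the gas phase, in electronic energy, between the minima at the two ends of the path. The geometry level has a reaction energy of 7.8 kcal/mol at B3LYP-D3(BJ)/def2-SVP in the gas phase, in electronic energy, between the minima at the two ends of the path. The two end species show a reaction energy of 4.3 kcal/mol at ωB97M-V/def2-TZVP//B3LYP-D3(BJ)/def2-SVP in the gas phase, in electronic energy, between the reactant and the product, each at its lowest located minimum. The blind forecast of 6.0 kcal/mol for the reaction energy in electronic energy between the reactant and the product, each at its lowest located minimum at ωB97M-V/def2-TZVP//B3LYP-D3(BJ)/def2-SVP in the gas phase proved 1.7 kcal/mol too high, which counts as a hit.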